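`O=C(C[N+:6]([B-:2](F)(F)[CH2:9][CH:1]=[CH2:3])=[CH2:5])C(F)(F)F`

Two fluorines and an allyl group sit on the boron B2 of the reactant, and B2 is bonded to the nitrogen N6, which also bears a methylene end, C5, and a methylene group joined to a carbonyl carbon that carries a trifluoromethyl group: `O=C(C[N+:6]([B-:2](F)(F)[CH2:9][CH:1]=[CH2:3])=[CH2:5])C(F)(F)F>>O=C(C[N:6]([B:2](F)F)[CH2:5][CH2:3][CH:1]=[CH2:9])C(F)(F)F`. As drawn, from left to right, this step is a transfer of the allyl group from boron to the imine carbon within the adduct of an allylborane with an imine, over a ring of six, giving an aminoborane. The drawing places a formal positive charge on N6 and a formal negative charge on B2, with C5 doubly bonded to N6. The allyl group is attached to B2 through its methylene carbon C9; C9 is singly bonded to the methine carbon C1, and C1 is doubly bonded to the terminal methylene carbon C3. C5 and C3, the two carbons joined in this step, each carry two hydrogens and no further substituent. The new bond C3-C5 forms between them, and C9-B2 breaks. C1-C9 rises to a double bond, C3-C1 drops to a single bond, and N6-C5 drops to a single bond. The product carries on N6 a chain of four carbons, C5, C3, C1 and C9, that ends in a terminal methylene at C9. Boron in the product has three neighbours, two fluorines and N6, and the product bears no formal charges. At the saddle point the reacting atoms form a ring of six atoms in a chair shape. Every barrier here is an electronic energy at B3LYP-D3(BJ)/def2-SVP; a solvent model enters by single points alone, on the geometries optimised in the gas phase; barriers are heights above the reactant at its lowest located minimum. For this step a barrier of 3.5 kcal/mol in the gas phase stands beside one of 4.6 kcal/mol in a conductor-like polarizable continuum model of acetonitrile, and the shift is +1.1 kcal/mol. In the class as counted, 81 steps, the median of the shifts is +2.1 kcal/mol, and +0.9 kcal/mol to +3.2 kcal/mol is the span of eight in ten; this step is one of the counted; it lies within that span. For a further step that belongs to this class, add 2.1 kcal/mol to the value in the gas phase, and the result estimates that step's barrier in the conductor-like model of acetonitrile; that estimate has a margin of 1.2 kcal/mol, the span's greatest distance from the median; that margin is on the change of medium alone; with 1.2 kcal/mol of margin on 2.1 kcal/mol, eight cases of ten share the sign of the shift, while its size runs from +0.9 kcal/mol to +3.2 kcal/mol. This step's barrier by the rule is 3.5 kcal/mol plus 2.1 kcal/mol, which is 5.6 kcal/mol, beside 4.6 kcal/mol computed in the conductor-like model of acetonitrile; the gap, 1.0 kcal/mol, lies inside the margin; had nothing been added, 1.1 kcal/mol would lie between the two.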